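Let us start with what the forecaster could see, and what not. It had the drawn structures, the list of bonds that change, the method and the question. It had no number from the calculation. You are in the same position for the next few minutes, so look at the ether `C1[C@H]2C[O:6][CH2:7][C@@H]12` with me.

What can you read off the drawing? C7 is a methylene carbon, bonded to the ring oxygen O6, and it carries the two hydrogens H7a and H7b. In the step, written out as `C1[C@H]2C[O:6][CH2:7][C@@H]12>>C1[C@H]2C[O+:6]=[C-:7][C@@H]12.[H][H]`, C7-H7a breaks and C7-H7b breaks, while H7a-H7b forms. Dihydrogen, `[H][H]`, leaves, and what stays is `[C-:7]1=[O+:6]C[C@@H]2C[C@H]12`, drawn with a formal negative charge on C7 and a formal positive charge on O6. The bond O6-C7 rises to a double bond in the drawing. The cyclopropane fused to the ether ring appears unchanged on both sides of the arrow.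

How did the forecast run from there? The forecaster reasoned that two strong bonds to hydrogen would have to be given up while only one new bond is won. It thought that lone-pair donation from the oxygen would repay only part of that cost. The forecaster concluded that the step should be strongly uphill, and that the saddle point should therefore look like the products and come late. It expected the new bond between the two hydrogens to be almost made there, close to its length in free dihydrogen. The forecaster pictured an unsymmetrical departure, in which H7a would linger near the carbon while H7b would have moved further out. For the barrier, the forecaster argued that the strength of the two bonds being broken should set the scale, and that the oxygen's help to the emerging carbene centre should take something off it.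

Now to the calculation, beginning with geometry. Where do the two hydrogens start? The optimised ether has C7-H7a measuring 1.10 Å at the reactant end of the path and C7-H7b measuring 1.11 Å. And at the saddle point, how close have they come to each other? There you find H7a-H7b measuring 0.98 Å at the transition state, against H7a-H7b measuring 0.76 Å at the product end of the path. The blind forecast of 0.98 Å for H7a-H7b at the transition state was exactly right, which counts as a hit.

Next, the two bonds from carbon to hydrogen. One of them shows C7-H7a measuring 1.25 Å. The other is the one to H7b, and the saddle-point structure has C7-H7b measuring 1.87 Å. For this distance, the forecast of 1.55 Å for C7-H7b was 0.32 Å too short.

Lengths are one way of looking at a bond; electron sharing is another. A word on definitions before you use them: the charges are IAO charges and the bond orders are of Wiberg's kind, in the IAO basis, at B3LYP-D3(BJ)/def2-SVP. With that settled, the computed structure shows a C7-H7a bond order of 0.58 at the transition state and a C7-H7b bond order of 0.46. Between the hydrogens you find an H7a-H7b bond order of 0.37, and the bond to the oxygen comes with an O6-C7 bond order of 1.25. What about the charge on H7b? It goes from 0.11 e on H7b at the reactant end of the path to -0.11 e on H7b at the transition state.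

How far along is the saddle point as a whole? Bond by bond, H7a-H7b has covered 38% of the way to its product bond order, and C7-H7b has covered 51% of the way to its product bond order. Over the set, on average the three forming and breaking bonds stand at 43% of their change in bond order. As to its place on the path: the blind forecast that the transition state would be late does not hold: the transition state is central.

That leaves the height of the climb. You need the convention once: the level is ωB97M-V/def2-TZVP//B3LYP-D3(BJ)/def2-SVP in the gas phase and the energies are given in electronic energy, unless something else is named; a barrier is counted from the minimum at the reactant end of the path. What does the ascent from the ether cost? The answer from the calculation is an 88.3 kcal/mol barrier in electronic energy above the minimum at the reactant end of the path at ωB97M-V/def2-TZVP//B3LYP-D3(BJ)/def2-SVP in the gas phase. On that height, the blind forecast of 87.0 kcal/mol for the barrier in electronic energy above the minimum at the reactant end of the path at ωB97M-V/def2-TZVP//B3LYP-D3(BJ)/def2-SVP in the gas phase was 1.3 kcal/mol too low, which counts as a hit.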